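What changes in this reaction, bond by bond, and what can be said about its barrier?

Start from the groups as drawn: `Cc1ccc([C:9]2=[CH:3][CH:5]=[CH:6][C@@:7]2(C)[CH:4]=O)cc1>>Cc1ccc([C:9]2=[C:7](C)[C@H:6]([CH:4]=O)[CH:5]=[CH:3]2)cc1`. The step drawn here, read from left to right, is a [1,5]-sigmatropic shift of an acyl group around a cyclopentadiene ring.

The ring of the reactant has five carbon atoms, in this order: C7, C9, C3, C5 and C6, with C6 closing back onto C7. C7 is the one saturated ring carbon, and it bears two groups: a methyl group and the formyl group, whose carbon is C4. On one side of C7 stands C9, which bears a para-tolyl group and has a double bond to C3. On the other side stands C6, which bears a hydrogen and has a double bond to C5. C3 and C5 each bear a hydrogen, and a single bond joins them. C4 keeps its hydrogen and its oxygen on both sides of the arrow.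

Now compare the two sides. On the left C4 is bonded to C7, and on the right it is bonded to C6, the ring neighbour of C7. C4-C7 breaks and C4-C6 forms. Four ring bonds then change their order as drawn: C3-C9 drops to a single bond, C6-C5 drops to a single bond, C5-C3 rises to a double bond, and C7-C9 rises to a double bond. The five ring atoms stay joined in the same order.

The product is a cyclopentadiene whose saturated ring carbon is C6, now bearing a hydrogen and the formyl group, while C7 bears its methyl group on the new double bond to C9, and C5-C3 is the second new double bond.

On geometries from B3LYP-D3(BJ)/def2-SVP throughout: electronic energies in the gas phase, with barriers from the reactant at its lowest located minimum. From B3LYP/def2-SVP to B3LYP-D3(BJ)/def2-SVP this step's barrier goes from 14.1 kcal/mol to 15.3 kcal/mol: by +1.2 kcal/mol. Of its class 60 steps are computed alike: for them that move has a median of +0.3 kcal/mol, and eight of ten lie between -0.4 kcal/mol and +1.2 kcal/mol: this step lies at the upper edge of that span. The class's median move, +0.3 kcal/mol, is small: what counts on a next step of this class computed alike is the allowance: the barrier at B3LYP/def2-SVP with the median added came within 0.9 kcal/mol of the barrier at B3LYP-D3(BJ)/def2-SVP in eight of ten or more of these steps. On this step itself 14.1 kcal/mol with the median added gives 14.4 kcal/mol, 0.9 kcal/mol from the 15.3 kcal/mol at B3LYP-D3(BJ)/def2-SVP: within that allowance.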